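`Fc1ccc([C:6]#[N+:1][O-:3])cc1.C[C:2]#[C:5]C>>C[c:2]1[c:6](-c2ccc(F)cc2)[n:1][o:3][c:5]1C`

`C1CC1[C:6]#[N+:1][O-:3].C[C:2]#[C:5]C>>C[c:2]1[c:6](C2CC2)[n:1][o:3][c:5]1C`

As drawn, from left to right, either reaction is a 1,3-dipolar cycloaddition of a nitrile oxide to an alkyne.

Same in both members: the alkyne, with its C2-C5 triple bond and one methyl group on each of C2 and C5, and the nitrile oxide unit, the chain C6, N1, O3, with C6-N1 drawn as a triple bond, a formal plus on N1 and a formal minus on O3. Two bonds form, C6-C2 and O3-C5, and no bond breaks as drawn. The one thing changed is the group on C6. Note where it sits: directly on C6, a reacting atom and one end of the new C6-C2 bond. In the 4-fluorophenyl member that group is a benzene ring joined to C6 through one ring carbon, with fluorine para to that carbon, further off from the reacting atoms. In the cyclopropyl member it is a three-membered carbon ring, joined to C6 through one of its carbons. Each product is an isoxazole, a ring of five atoms running O3, N1, C6, C2, C5 and closing back to O3.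

No lower barrier is named where the two lie within 1.0 kcal/mol; each structure is the one optimised at B3LYP-D3(BJ)/def2-SVP, whatever the level of its energy; the kind of energy and the medium stay the same throughout: electronic energy, in the gas phase; a barrier means, for both members, the height above the separated molecules.

At B3LYP/def2-SVP one finds a barrier of 20.6 kcal/mol for the 4-fluorophenyl member and of 19.3 kcal/mol for the cyclopropyl member, a gap of 1.3 kcal/mol with the cyclopropyl member as the lower.

For the 4-fluorophenyl member the barrier at B3LYP-D3(BJ)/def2-SVP is 13.2 kcal/mol, for the cyclopropyl member it is 12.5 kcal/mol; with 0.7 kcal/mol between the two, the barriers are too close to call.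

Between B3LYP/def2-SVP and B3LYP-D3(BJ)/def2-SVP the two barriers move by -7.4 kcal/mol (the 4-fluorophenyl member) and -6.8 kcal/mol (the cyclopropyl member); the gap between the two, counted as the cyclopropyl member's barrier less the 4-fluorophenyl member's, changes from -1.3 kcal/mol to -0.7 kcal/mol, by 0.6 kcal/mol.

Over 342 counted pairs, made of 234 reactions of this class, a gap moves by 0.4 kcal/mol in the median where a barrier moves by 6.2 kcal/mol (sizes alone), and by 1.0 kcal/mol or less in eight pairs of ten; of the 188 pairs whose gap is called at B3LYP/def2-SVP, the order at B3LYP-D3(BJ)/def2-SVP is the same in 162, the reverse in none and too close to call in 26; this pair is one of those counted.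

Turning to a further pair of the class, what the gap is at B3LYP/def2-SVP serves as the estimate at B3LYP-D3(BJ)/def2-SVP, and eight of ten stay within 1.0 kcal/mol of that; the barriers themselves move at least twice as far: 6.2 kcal/mol in the median against 0.4 kcal/mol; none of these numbers says how accurate either level is.

The gap of this pair moves by 0.6 kcal/mol, which lies within the 1.0 kcal/mol that covers eight cases of ten; the order of the two is called at B3LYP/def2-SVP and too close to call at B3LYP-D3(BJ)/def2-SVP.

How often such an estimate holds was counted on some computed cases of the class; for further cases it may hold less often.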